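`CC(=O)O/[CH:6]=[CH:9]\[CH:7]=[CH2:3].c1coc([CH:2]=[O:5])n1`

Two bonds have to be made here, C6-C2 and C3-O5, and we write the change on the board as `CC(=O)O/[CH:6]=[CH:9]\[CH:7]=[CH2:3].c1coc([CH:2]=[O:5])n1>>CC(=O)O[C@@H:6]1[CH:9]=[CH:7][CH2:3][O:5][C@@H:2]1c1ncco1`. Let us read the left-hand molecule along its chain: C6, C9, C7, C3, with a double bond at each end, and C6 carries the acetoxy group through oxygen. In the partner, C2 and O5 make up the aldehyde group, and C2 stands on a five-membered ring holding one nitrogen and one oxygen. On the way to the product, C6-C9 drops to a single bond. C7-C3 drops to a single bond as well, and so does C2-O5. C9-C7 rises to a double bond. The new ring of the product has six atoms: C6, C9, C7, C3, O5 and C2.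

The step drawn here, read from left to right, is a hetero-Diels-Alder reaction of a diene with a heterodienophile.

We optimise the saddle point and the minima on both sides at B3LYP-D3(BJ)/def2-SVP, and those structures stay fixed from then on. At that saddle point the reacting atoms form a ring of six atoms, and the shape is exo. Five other levels stand beside the geometry's own, each of them a single point on those same structures. So what happens to this one barrier when we keep the structures and change the level? How many kilocalories separate each level from the geometry's own? And where does the barrier stand at each of them?

For the energies, here the level is B3LYP-D3(BJ)/def2-SVP in the gas phase, energies are told in electronic energy and a barrier is measured from the separated molecules, save where something else is named. We take the shifts now, going through the levels by name, one functional after another and one basis set after another. Set against B3LYP-D3(BJ)/def2-SVP, B3LYP/6-31G(d)//B3LYP-D3(BJ)/def2-SVP raises the barrier, counted from the separated molecules, by 11.5 kcal/mol; both barriers are in electronic energy in the gas phase. For the second level, set against B3LYP-D3(BJ)/def2-SVP, B3LYP-D3(BJ)/def2-TZVP//B3LYP-D3(BJ)/def2-SVP raises the barrier, counted from the separated molecules, by 5.2 kcal/mol; both barriers are in electronic energy in the gas phase. For the third, set against B3LYP-D3(BJ)/def2-SVP, M06-2X/def2-TZVP//B3LYP-D3(BJ)/def2-SVP raises the barrier, counted from the separated molecules, by 5.4 kcal/mol; both barriers are in electronic energy in the gas phase. The last two share a functional and differ in basis set. For the fourth, set against B3LYP-D3(BJ)/def2-SVP, ωB97X-D/6-311+G(d,p)//B3LYP-D3(BJ)/def2-SVP raises the barrier, counted from the separated molecules, by 7.3 kcal/mol; both barriers are in electronic energy in the gas phase. For the fifth, set against B3LYP-D3(BJ)/def2-SVP, ωB97X-D/def2-SVP//B3LYP-D3(BJ)/def2-SVP raises the barrier, counted from the separated molecules, by 4.4 kcal/mol; both barriers are in electronic energy in the gas phase.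

Now the barriers themselves, in the same order of levels, with the geometry's own at the head. Keeping the structures of the saddle point and of the minima on both sides as B3LYP-D3(BJ)/def2-SVP gave them, the barrier in electronic energy above the separated molecules in the gas phase is 21.4 kcal/mol at B3LYP-D3(BJ)/def2-SVP, 32.9 kcal/mol at B3LYP/6-31G(d), 26.6 kcal/mol at B3LYP-D3(BJ)/def2-TZVP, 26.8 kcal/mol at M06-2X/def2-TZVP, 28.7 kcal/mol at ωB97X-D/6-311+G(d,p) and 25.8 kcal/mol at ωB97X-D/def2-SVP.

What about the far end of the path, the product set against the two starting molecules? We keep the same order on the board. The calculation places the step at a -24.0 kcal/mol reaction energy at B3LYP-D3(BJ)/def2-SVP in the gas phase, in electronic energy, between the separate, relaxed molecules of the two sides. Then comes a -14.6 kcal/mol reaction energy at B3LYP/6-31G(d)//B3LYP-D3(BJ)/def2-SVP in the gas phase, in electronic energy, between the separate, relaxed molecules of the two sides. Next we write down a -16.4 kcal/mol reaction energy at B3LYP-D3(BJ)/def2-TZVP//B3LYP-D3(BJ)/def2-SVP in the gas phase, in electronic energy, between the separate, relaxed molecules of the two sides. Beside that goes a -25.8 kcal/mol reaction energy at M06-2X/def2-TZVP//B3LYP-D3(BJ)/def2-SVP in the gas phase, in electronic energy, between the separate, relaxed molecules of the two sides. The next line carries a -24.8 kcal/mol reaction energy at ωB97X-D/6-311+G(d,p)//B3LYP-D3(BJ)/def2-SVP in the gas phase, in electronic energy, between the separate, relaxed molecules of the two sides. The board ends with a -30.2 kcal/mol reaction energy at ωB97X-D/def2-SVP//B3LYP-D3(BJ)/def2-SVP in the gas phase, in electronic energy, between the separate, relaxed molecules of the two sides.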